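The question is what stands on each side of this step, which bonds are lost, and which are new.

As drawn in `C[Si](C)(C)[C:2]1=[C:4](C(F)(F)F)[N:1](C)[C:3](=[O:7])[C:5]1=O>>C[Si](C)(C)[C:2](=[C:5]=O)/[C:4](C(F)(F)F)=[N:1]/C.[C-:3]#[O+:7]`, a trimethylsilyl group sits on C2, a trifluoromethyl group on C4 and a methyl group on N1, while C3 carries O7 and C5 carries a second carbonyl oxygen. The step drawn here, read from left to right, is a loss of carbon monoxide from a pyrrole-2,3-dione to an imidoylketene.

The reactant `C[N:1]1[C:3](=[O:7])[C:5](=O)[C:2]([Si](C)(C)C)=[C:4]1C(F)(F)F` is a ring of five atoms, one nitrogen and four carbons, with its two carbonyl groups on neighbouring ring carbons. In that ring N1 is bonded to C3 and C4, C3 to C5, and C5 to C2, and C2 and C4 share the ring's double bond.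

Two bonds break, N1-C3 and C3-C5, and these are the two ring bonds of C3. C3 departs with O7 as carbon monoxide, `[C-:3]#[O+:7]`, which is drawn with a formal negative charge on C3 and a formal positive charge on O7. C3-O7, drawn double in the reactant, is drawn triple in this small molecule.

The other product, `C/[N:1]=[C:4](/[C:2](=[C:5]=O)[Si](C)(C)C)C(F)(F)F`, is an open chain. Its new bonding lies between atoms that were already neighbours, and no new pair of atoms is joined. N1-C4 rises to a double bond, which makes N1 an imine nitrogen and C4 an imine carbon. C2-C4 drops to a single bond. C5-C2 rises to a double bond, and C5, doubly bonded to C2 on one side and to its oxygen on the other, is the central carbon of the ketene unit.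

One set of geometries, optimised at B3LYP-D3(BJ)/def2-SVP, serves both levels; each reaction energy is taken between the separate, relaxed molecules of the two sides; electronic energies in the gas phase are used throughout.

At B3LYP-D3(BJ)/def2-SVP this step's reaction energy is 31.9 kcal/mol; at ωB97M-V/def2-TZVP it is 21.5 kcal/mol: the reaction energy shifts by -10.4 kcal/mol.

For this class (226 counted steps), the shift has its median at -10.5 kcal/mol; -11.2 kcal/mol to -9.6 kcal/mol holds eight of ten; this step, one of those counted, lies inside that span.

With a further step of this class in hand, the class's rule gives its reaction energy at ωB97M-V/def2-TZVP as the one at B3LYP-D3(BJ)/def2-SVP less 10.5 kcal/mol, allowing 0.9 kcal/mol, as far as that span reaches from the median; the margin tells how well the one level can stand in for the other in this class, not how accurate either is.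

For this step the rule yields 31.9 kcal/mol less 10.5 kcal/mol, that is 21.4 kcal/mol; the calculation at ωB97M-V/def2-TZVP has 21.5 kcal/mol; the difference, 0.1 kcal/mol, is inside the margin.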